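Which bonds between the labelled atoms have to be broken and made in `CO[C@:6]12[CH:2]=[CH:8][C@H:1]([C:4](=O)[O:3]1)[C:7](C)=[C:10]2OC>>CO[c:6]1[cH:2][cH:8][cH:1][c:7](C)[c:10]1OC.O=[C:4]=[O:3]`, and what stands at those atoms? The step drawn here, read from left to right, is a retro-Diels-Alder loss of carbon dioxide from the bicyclic adduct of a 2-pyrone and an alkyne. C1-C4 and C6-O3 are the two bonds that break, and no bond forms between atoms that are apart on the left. The reactant `CO[C:10]1=[C:7](C)[C@@H:1]2[CH:8]=[CH:2][C@@:6]1(OC)[O:3][C:4]2=O` has C1 and C6 as its bridgeheads, and three bridges of two atoms each join them: C8 and C2, C7 and C10, C4 and O3. The bridge of C4 and O3 is a lactone, with a carbonyl oxygen on C4. C1 carries one hydrogen and C6 a methoxy group. C7 carries a methyl group and C10 a second methoxy group. With C1-C4 and C6-O3 broken, C4 and O3 are part of `O=[C:4]=[O:3]`, carbon dioxide, where O3-C4 rises to a double bond. The other product, `CO[c:6]1[cH:2][cH:8][cH:1][c:7](C)[c:10]1OC`, is a benzene ring made up of C1, C8, C2, C6, C10 and C7. In that ring, C1-C8, C1-C7, C2-C6 and C6-C10 gain double-bond character, while C8-C2 and C7-C10, each double on the left, are ring bonds on the right. A reaction energy is the difference between the separate, relaxed molecules of the two sides; the comparison is of electronic energies in the gas phase; one set of geometries, optimised at B3LYP-D3(BJ)/def2-SVP, serves both levels. At B3LYP-D3(BJ)/def2-SVP this step's reaction energy is -42.9 kcal/mol; at B3LYP-D3(BJ)/def2-TZVP it is -48.9 kcal/mol; that is a shift of -6.0 kcal/mol. For this class (367 counted steps), the median shift is -5.2 kcal/mol and eight of ten fall between -6.1 kcal/mol and -4.8 kcal/mol; this step is among those counted and lies inside that span. Given a further step of the class, take 5.2 kcal/mol off its reaction energy at B3LYP-D3(BJ)/def2-SVP to estimate the one at B3LYP-D3(BJ)/def2-TZVP, with a margin of 0.9 kcal/mol, that span's farthest reach from its median; the margin is on the shift between the two levels alone, not on how accurate either level is. On this step: -42.9 kcal/mol less 5.2 kcal/mol gives -48.1 kcal/mol; the calculation at B3LYP-D3(BJ)/def2-TZVP has -48.9 kcal/mol; the two values lie 0.8 kcal/mol apart, inside the margin. This step's reaction energy is better taken from ωB97M-V/def2-TZVP, which on the same geometries gives -38.9 kcal/mol.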